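Exam question: trace the step drawn below along its path, from the reactant end to the product end, and state the height of its barrier.

At the reactant end of the path, before any bond has started to change, stands `C/[C:10]([CH3:1])=[CH:4]/[CH-:3][N+:6]#[C:7]c1ccco1`. C10 carries two methyl groups, and C1 is one of them, with H1 among its hydrogens. C10 is double-bonded to C4, and C4 is bonded to C3, which bears the formal negative charge. C3 is bonded to N6, which bears the formal positive charge, and N6 is triple-bonded to C7. C7 carries the furan ring and no hydrogen.

The product end of the path holds `C[C:10](=[CH2:1])/[CH:4]=[CH:3]\[N:6]=[CH:7]\c1ccco1`. In this drawing the former H1 is bonded to C7, C1 is a methylene end, and the formal charges on C3 and N6 are gone. The second methyl group on C10 and the furan ring on C7 stay where they were drawn. The chain that joins C1 to C7 runs through C10, C4, C3 and N6, six atoms in all.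

The step drawn here, read from left to right, is a [1,6] shift of hydrogen from a methyl group, cis to the dipole on the far carbon of the vinyl group, to the nitrile carbon of a C-vinyl nitrile ylide, giving a 2-azatriene.

Two bonds carry the moving hydrogen: H1-C7 forms and H1-C1 breaks. In the same step C1-C10 rises to a double bond, C4-C3 rises to a double bond, C10-C4 drops to a single bond, and N6-C7 drops to a double bond.

With the bonds named, the energies and bond orders can come in. What follows is electronic energy at B3LYP-D3(BJ)/def2-SVP in the gas phase, with each barrier counted from the minimum at the reactant end of the path, wherever nothing else is named. By bond order is meant the Wiberg bond order in the IAO basis.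

What lengths and bond orders do H1-C7 and H1-C1 show partway along the path? The point at 50% of the stretch of the path in which the bonds change has an electronic energy at B3LYP-D3(BJ)/def2-SVP in the gas phase of 8.6 kcal/mol above the minimum at the reactant end of the path, with 1.65 Å for H1-C7 (bond order 0.18), 1.16 Å for H1-C1 (0.75).

Where does the transition state lie? The transition state is reached at 63% of the stretch of the path in which the bonds change.

How high is the barrier? The calculation gives a barrier that comes to 10.7 kcal/mol above the minimum at the reactant end of the path, in electronic energy at B3LYP-D3(BJ)/def2-SVP in the gas phase. Beside it stands a barrier that comes to 13.8 kcal/mol above the minimum at the reactant end of the path, in electronic energy at ωB97M-V/def2-TZVP//B3LYP-D3(BJ)/def2-SVP in the gas phase.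

How far have the bond changes come at the transition state? Judged by how far the bond changes have come at the transition state, 44% on average (under 40% early, over 60% late), the transition state is central; the per cent of the stretch says where it lies on the way, which is another measure. The path runs in one stage.

What do H1-C7 and H1-C1 show near the close of the stretch? The point at 96% of the stretch of the path in which the bonds change has an electronic energy at B3LYP-D3(BJ)/def2-SVP in the gas phase of 3.2 kcal/mol below the minimum at the reactant end of the path, with 1.10 Å for H1-C7 (bond order 0.85), 1.96 Å for H1-C1 (0.05).

At 96% of that stretch the path is not yet at its end: the energy there lies 13.4 kcal/mol above the minimum at the product end of the path. The calculation gives a -16.6 kcal/mol reaction energy between the minima at the two ends of the path, in electronic energy at B3LYP-D3(BJ)/def2-SVP in the gas phase.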